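Notes to self. Bonds to make in `C[C:5]1=[CH:4][CH:3]=[CH:6]C1.C1COC([CH:9]=[O:8])O1>>C[C@:5]12C[C@H:6]([CH:3]=[CH:4]1)[O:8][C@@H:9]2C1OCCO1`: C5-C9 and C6-O8. Both are new single bonds between the two molecules. On the aldehyde side, C9-O8 drops to a single bond. On the diene side, C5-C4 and C3-C6 each drop to a single bond, and C4-C3 rises to a double bond. Nothing leaves: every atom of both molecules ends up in the one product. Walking round the reacting atoms gives C5, C4, C3, C6, O8, C9 and back to C5, a ring of six atoms at the transition state.

Now the drawn product. The diene's five-membered ring survives inside a bicycle, with C5 and C6 as the bridgeheads. Three bridges join them: the methylene carbon of the old ring, the pair C4 and C3, and the new pair C9 and O8. C5 carries the methyl group and C6 a hydrogen. Carbon C9 therefore ends up on the methyl-bearing end of the diene, and oxygen O8 on the other end.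

The diene `CC1=CC=CC1` is the same in all four members. What changes is the group on C9, bonded straight to a reacting atom. The four aldehydes are `[O:8]=[CH:9]C1OCCO1` for the 1,3-dioxolan-2-yl member, `CCC[CH:9]=[O:8]` for the propyl member, `[O:8]=[CH:9]C(F)F` for the difluoromethyl member and `CC(=O)OC[CH:9]=[O:8]` for the acetoxymethyl member. In each of them the atom attached to C9 is a carbon, so the useful thing to read is what that carbon bears. In the 1,3-dioxolan-2-yl member it bears two ring oxygens, and in the difluoromethyl member two fluorines. In the acetoxymethyl member it bears one oxygen, the one of the ester group. In the propyl member it bears carbon and hydrogen alone. That gives three groups as drawn: two electronegative atoms on that carbon, one, or none.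

Open questions. How high is the climb for each member? Which other quantity moves along with it: the reaction energy, a distance at the transition state, how evenly the bonds change, a charge? One at a time.

Unless the sentence names something else, read every energy as electronic energy at ωB97M-V/def2-TZVP on geometries from B3LYP-D3(BJ)/def2-SVP in the gas phase and every barrier as measured from the separated molecules. The four additions come out, in rising order of the barrier in electronic energy above the separated molecules at ωB97M-V/def2-TZVP//B3LYP-D3(BJ)/def2-SVP in the gas phase: the difluoromethyl member, 12.8 kcal/mol, and the 1,3-dioxolan-2-yl member, 13.5 kcal/mol, about the same; the acetoxymethyl member, 18.6 kcal/mol; the propyl member, 21.2 kcal/mol. Across the series that makes a range of 8.4 kcal/mol between the lowest and the highest value of the barrier in electronic energy above the separated molecules at ωB97M-V/def2-TZVP//B3LYP-D3(BJ)/def2-SVP in the gas phase in the series.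

Reaction energy next, from the separate molecules to the product: in rising order of the reaction energy in electronic energy between the separate, relaxed molecules of the two sides at ωB97M-V/def2-TZVP//B3LYP-D3(BJ)/def2-SVP in the gas phase: the difluoromethyl member, -18.6 kcal/mol; the 1,3-dioxolan-2-yl member, -16.2 kcal/mol; the acetoxymethyl member, -13.2 kcal/mol; the propyl member, -10.8 kcal/mol. Does the reaction energy go along with the barrier here?

Among the four members, in every pair that differs in both, the lower barrier in electronic energy above the separated molecules at ωB97M-V/def2-TZVP//B3LYP-D3(BJ)/def2-SVP in the gas phase goes with the lower reaction energy between the separate, relaxed molecules of the two sides.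

Next, the geometry at the transition state, with C6-O8 as the bond to look at. The optimised structures have C6-O8 at 2.13 Å at the transition state of the 1,3-dioxolan-2-yl member and C6-O8 at 2.03 Å at the transition state of the propyl member. Beside these stand C6-O8 at 2.08 Å at the transition state of the difluoromethyl member and C6-O8 at 2.06 Å at the transition state of the acetoxymethyl member. Does this distance go along with the barrier?

Among the four members, in every pair that differs in both, the lower barrier in electronic energy above the separated molecules at ωB97M-V/def2-TZVP//B3LYP-D3(BJ)/def2-SVP in the gas phase goes with the longer C6-O8 distance at the transition state; in two further pairs the barrier differs though that distance does not.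

Now the electronic side of the transition state. The charges are IAO charges and the bond orders are of Wiberg's kind, in the IAO basis, at B3LYP-D3(BJ)/def2-SVP. As for its place on the path, the transition state is central in all four members.

How far have the two new bonds come in each member? The two forming bonds have made 43% of their change in bond order on average at the transition state of the 1,3-dioxolan-2-yl member, and the two forming bonds have made 46% of their change in bond order on average at the transition state of the propyl member. Likewise, the two forming bonds have made 43% of their change in bond order on average at the transition state of the difluoromethyl member, and the two forming bonds have made 45% of their change in bond order on average at the transition state of the acetoxymethyl member.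

How evenly do they change? In rising order of the synchronicity at the transition state: the 1,3-dioxolan-2-yl member, 0.76; the difluoromethyl member, 0.83, and the acetoxymethyl member, 0.84, and the propyl member, 0.86, about the same. Of the 1,3-dioxolan-2-yl member the calculation adds that C5-C9 is further along than C6-O8 at the transition state of the 1,3-dioxolan-2-yl member.

Last, the charges on the aldehyde's two reacting atoms, member by member. The 1,3-dioxolan-2-yl structure carries 0.12 e on C9 at the transition state of the 1,3-dioxolan-2-yl member and -0.49 e on O8. The propyl structure has 0.15 e on C9 at the transition state of the propyl member and -0.47 e on O8. Then come 0.11 e on C9 at the transition state of the difluoromethyl member and -0.46 e on O8, and finally 0.13 e on C9 at the transition state of the acetoxymethyl member and -0.46 e on O8.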